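Notes to self, radical addition case. The forecaster was given the structures and the bonds that change, and it saw no number of the calculation. The step as drawn: `O=C1N[c:1]2c(cc(S(N3CCC(CC3)C)(=O)=O)[cH:3][cH:2]2)C1=O.F[C:7](F)F>>CC1CCN(S(C2=[CH:3][C@H:2]([C:1]3NC(=O)C(=O)C3=C2)[C:7](F)(F)F)(=O)=O)CC1`. The change drawn is an addition of a small carbon radical to a ring carbon of a six-membered aromatic ring.

Reading the drawing: C7 carries three fluorines. C2 carries a hydrogen and is bonded to C1 and C3, and C1 bears the ring nitrogen. C2-C7 is the one bond drawn as forming.

The forecaster pictured the trifluoromethyl radical as electrophilic and highly reactive. It reasoned that addition at C2 would spread the unpaired electron over C1, C3 and the ring carbon para to C2. The nitrogen lone pair should stabilise the spin on C1. The forecaster judged this help moderate because the lactam carbonyl would tie up that lone pair. The sulfonyl group and the ketone carbonyl should both deactivate the ring toward an electrophilic radical. The forecaster reasoned that both groups would stand on nodal carbons of the new radical and would offer little direct delocalisation. It thought that the meta relation between C2 and the sulfonyl-bearing carbon would soften the deactivation. The forecaster argued that the nitrogen help and the withdrawing groups would partly offset each other. It concluded that the barrier should be close to that of addition to a simple benzene ring or slightly above it. The forecaster reasoned that a strong new bond to carbon should make the transition state early. The forming C2-C7 bond should therefore remain long at the saddle point.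

Now the calculation. Values are gas-phase electronic energy, counted from the separate molecules. Behind both energies and geometries stands the neural network potential OrbMol v2.

Energies next. The addition at C2 has a barrier of 4.0 kcal/mol; the blind guess of 3.5 kcal/mol for the barrier proved 0.5 kcal/mol too low. For the whole step the calculation yields a reaction energy of -24.4 kcal/mol, between the separated, relaxed molecules of both sides. The barrier rests on a single starting conformer.

Then the geometry, one picture at a time. In the drawn product C2 is a saturated ring carbon, and C2-C1 and C3-C2 are both drawn as single bonds. The reactant has C2-C1 measuring 1.38 Å at the path's reactant end and a C3-C2 distance of 1.39 Å at the start of the path. The transition state has C2-C1 of length 1.40 Å in the transition state and a C3-C2 distance of 1.42 Å in the transition state. The product has C2-C1 measuring 1.49 Å in the path's last minimum, a C3-C2 distance of 1.51 Å at the end of the path and a C2-C7 distance of 1.53 Å at the product end of the path.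

Last item, the forming bond at the transition state: the computed structure shows C2-C7 measuring 2.22 Å at the saddle, and the forecast of 2.33 Å for C2-C7 was 0.11 Å too long. The potential stands in for ωB97M-V/def2-TZVPD. The energy of the separated reactants was raised by four tenths of a kcal/mol, a correction fitted to DFT on similar steps.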